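`C[O:7][C:6]Cc1ccc(C#N)cc1.C[SiH3:2]`

The divalent carbon C6 carries two groups: the methoxy oxygen O7 and a methylene that links it to a benzene ring, with a cyano group para to that methylene. As drawn, C6 bears no hydrogen. In the second partner, the silicon Si2 carries a methyl group and three hydrogens, one of which is called H2 here. Written out, the step is `C[O:7][C:6]Cc1ccc(C#N)cc1.C[SiH3:2]>>C[O:7][C@H:6](Cc1ccc(C#N)cc1)[SiH2:2]C`. The step drawn here, read from left to right, is an insertion of a singlet carbene into the Si-H bond of a hydrosilane. The labels show that two bonds form, C6-Si2 and C6-H2, and that one breaks, Si2-H2. In the product, C6 is a saturated centre with four different substituents: O7, the methylene, Si2 and the former H2. The ring and the cyano group are drawn alike on both sides.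

How high is the saddle point between these two ends? Does that height stay the same when the energy of the same structures is evaluated by other methods, and how far does each method shift it? Where does the step end in energy? The saddle point is one structure, yet its barrier can be quoted as several numbers, all correct.

Throughout, the level is ωB97M-V/def2-TZVP//B3LYP-D3(BJ)/def2-SVP in the gas phase and the energies are given in electronic energy, unless something else is named; a barrier is counted from the complex of the two partners. The step faces a 3.6 kcal/mol barrier in electronic energy above the complex of the two partners at ωB97M-V/def2-TZVP//B3LYP-D3(BJ)/def2-SVP in the gas phase. The next question concerns the method that evaluates the energy. For the five levels in hand, keeping the structures of the saddle point and of the minima on both sides as B3LYP-D3(BJ)/def2-SVP gave them, the barrier in electronic energy above the complex of the two partners in the gas phase is 3.0 kcal/mol at B3LYP-D3(BJ)/def2-SVP, 3.5 kcal/mol at M06-2X/def2-TZVP, 0.5 kcal/mol at PBE0-D3(BJ)/def2-SVP, 4.6 kcal/mol at ωB97X-D/def2-TZVP and 3.6 kcal/mol at ωB97M-V/def2-TZVP. Each alternative can also be paired with the level that supplied the geometries. Starting with the first pair, in electronic energy in the gas phase, the change from B3LYP-D3(BJ)/def2-SVP to M06-2X/def2-TZVP//B3LYP-D3(BJ)/def2-SVP moves the barrier, counted from the complex of the two partners, by 0.5 kcal/mol, which counts as about the same. For the second pair, in electronic energy in the gas phase, the change from B3LYP-D3(BJ)/def2-SVP to PBE0-D3(BJ)/def2-SVP//B3LYP-D3(BJ)/def2-SVP lowers the barrier, counted from the complex of the two partners, by 2.5 kcal/mol. For the third pair, in electronic energy in the gas phase, the change from B3LYP-D3(BJ)/def2-SVP to ωB97X-D/def2-TZVP//B3LYP-D3(BJ)/def2-SVP raises the barrier, counted from the complex of the two partners, by 1.6 kcal/mol.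

Where does the step lead? The product side holds the new bonds C6-Si2 and C6-H2, and Si2-H2 is gone. The step has a reaction energy of -67.3 kcal/mol in electronic energy between the minima at the two ends of the path at B3LYP-D3(BJ)/def2-SVP in the gas phase. The path has a reaction energy of -66.0 kcal/mol in electronic energy between the minima at the two ends of the path at ωB97M-V/def2-TZVP//B3LYP-D3(BJ)/def2-SVP in the gas phase.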